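In `C(N1CC(=O)Oc2c(-c3ccc([CH:5]=[O:3])cc3)cccc21)C(O)=O.N1(C(=C(C)S[C:7]1)C)C.CO>>O1C(=O)CN(c2cccc(-c3ccc(cc3)[C@@H:5]([c:7]3[n+](c(C)c(s3)C)C)[O-:3])c12)CC(=O)O.CO`, C5 is an aldehyde carbon: it carries one hydrogen and O3, and it stands on a benzene ring. Opposite C5, that ring bears a second benzene ring, fused to a six-membered ring that holds a cyclic ester and a nitrogen with a carboxylic acid on a methylene arm. C7 is the carbene carbon of the trimethylthiazolylidene, and its two ring neighbours are a sulfur atom and a nitrogen bearing a methyl group. The methanol is drawn unchanged on both sides.

In kind, the step is an addition of an N-heterocyclic carbene to an aldehyde, with methanol beside the oxygen.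

Which bonds change in the drawing? C5-C7 forms, and O3-C5 turns into a single bond. In the product, O3 is an alkoxide oxygen and the ring nitrogen is cationic.

Throughout, the Wiberg bond orders were taken from GFN2-xTB. How far have these two bonds changed at the saddle point? The computation returns C5-C7 measuring 2.09 Å at the transition state and C5-C7 with a bond order of 0.36. Beside these stands O3-C5 with a bond order of 1.58. For comparison, the new bond appears as C5-C7 measuring 1.55 Å at the path's product end.

How high is the barrier to this addition? The neural network potential OrbMol v2 supplied the energies and structures. The potential imitates ωB97M-V with def2-TZVPD. A small network taught on like steps at the potential's target DFT level adjusted the electronic energies and left the geometries unchanged. Gas-phase free energy (1 atm, 298 K, low modes after Grimme) is meant, counted from the reactant-side minimum; at the reactant end the molecules lie together as one complex. This addition has an activation barrier of 6.7 kcal/mol. One arrangement and conformer of the partners was followed, and a lower one may exist.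

Where does the step finish? The calculation assigns it a -1.6 kcal/mol reaction energy from start to end of the path, the products staying together as one complex. The drawing leaves out a hydrogen bond from a hydroxyl hydrogen of the methanol to O3, present at all three points. Thermal terms were taken from the uncorrected potential.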